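In `N#[C:7][C@@H:6](O)[C:3](O)=[O:8]` the carbon C6 carries four different neighbours: a hydrogen, a hydroxyl group, the cyano carbon C7 and the carboxyl carbon C3. C3 in turn bears a hydroxyl group and the doubly bonded oxygen O8. In the product `N#[C:7][O:8]/[C:3](O)=[CH:6]\O` the cyano group sits on O8 and no longer on C6. Read from the two drawings, C6-C7 breaks and C7-O8 forms. C6-C3 rises to a double bond, and C3-O8 drops to a single bond. The cyano carbon thus migrates from carbon to oxygen across the atom C3 that joins them, and what was an acid with a cyano group next to it becomes an alkene with hydroxyl groups on both carbons and a cyanate oxygen on C3. At the saddle point the reacting atoms C7, C6, C3 and O8 form a ring of four atoms.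

How high is the climb to such a ring, and where does the product lie relative to the acid? An energy needs a convention: barriers are counted from the minimum at the reactant end of the path; unless something else is named they are given in electronic energy, in the gas phase, at B3LYP-D3(BJ)/def2-SVP. The saddle point and the minima on both sides were optimised at B3LYP-D3(BJ)/def2-SVP, and every other level is a single point on those structures. For the migration the optimisation level yields a barrier in electronic energy above the minimum at the reactant end of the path at B3LYP-D3(BJ)/def2-SVP in the gas phase that comes to 94.6 kcal/mol. The two ends of the path are separated by a reaction energy of 39.0 kcal/mol in electronic energy between the minima at the two ends of the path at B3LYP-D3(BJ)/def2-SVP in the gas phase.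

What does the dispersion term contribute? With the term left out, the calculation finds a barrier in electronic energy above the minimum at the reactant end of the path at B3LYP/def2-SVP//B3LYP-D3(BJ)/def2-SVP in the gas phase that comes to 94.3 kcal/mol; at B3LYP-D3(BJ)/def2-SVP, in electronic energy, the D3(BJ) dispersion term moves the barrier, counted from the minimum at the reactant end of the path, by 0.3 kcal/mol, which counts as about the same. The matching value for the two ends is a reaction energy of 38.8 kcal/mol in electronic energy between the minima at the two ends of the path at B3LYP/def2-SVP//B3LYP-D3(BJ)/def2-SVP in the gas phase.

What do the two remaining levels, both with the triple-zeta basis set, make of the same migration? One of them returns a barrier in electronic energy above the minimum at the reactant end of the path at M06-2X/def2-TZVP//B3LYP-D3(BJ)/def2-SVP in the gas phase that comes to 95.9 kcal/mol, along with a reaction energy of 37.9 kcal/mol in electronic energy between the minima at the two ends of the path at M06-2X/def2-TZVP//B3LYP-D3(BJ)/def2-SVP in the gas phase. Against the level of the geometry, going from B3LYP-D3(BJ)/def2-SVP to M06-2X/def2-TZVP//B3LYP-D3(BJ)/def2-SVP, in electronic energy in the gas phase, raises the barrier, counted from the minimum at the reactant end of the path, by 1.3 kcal/mol. The other level assigns the step a barrier in electronic energy above the minimum at the reactant end of the path at ωB97M-V/def2-TZVP//B3LYP-D3(BJ)/def2-SVP in the gas phase that comes to 96.0 kcal/mol, and the product side comes with a reaction energy of 41.7 kcal/mol in electronic energy between the minima at the two ends of the path at ωB97M-V/def2-TZVP//B3LYP-D3(BJ)/def2-SVP in the gas phase. Here, going from B3LYP-D3(BJ)/def2-SVP to ωB97M-V/def2-TZVP//B3LYP-D3(BJ)/def2-SVP, in electronic energy in the gas phase, raises the barrier, counted from the minimum at the reactant end of the path, by 1.4 kcal/mol.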